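`c1(c(C)[c:9]c(c(C(C)C)c1)OC[CH:3]=[CH2:7])[C@H](c1c(cc(c(C(C)C)c1)O)C)c1ccccc1`

How far apart are C7 and C9 at the transition state of this ring closure, and what does reaching it cost?

Drawn out: `c1(c(C)[c:9]c(c(C(C)C)c1)OC[CH:3]=[CH2:7])[C@H](c1c(cc(c(C(C)C)c1)O)C)c1ccccc1>>c1([C@@H](c2c(cc(c(c2)C(C)C)O)C)c2cc(C(C)C)c3[c:9]([CH2:7][CH:3]CO3)c2C)ccccc1`.

The step is a closure of a six-membered ring by an aryl radical at an allyl group.

Read the left side carefully. C9 is the ring carbon drawn as the radical centre, with no hydrogen on it. On one side it has the carbon that carries the allyloxy oxygen; on the other, the carbon that carries a methyl group. An isopropyl group sits on the ring next to the oxygen-bearing carbon. The allyl chain runs from the oxygen to a methylene, then to C3, which is double-bonded to the terminal methylene C7.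

What has to change? One bond forms, C7-C9, and nothing breaks. C7-C3 becomes a single bond. On the right side, C3 carries the radical, inside the new ring.

Two questions for the saddle point: how long is the forming bond there, and how much has C7-C3 stretched? The reactant has C7-C3 measuring 1.32 Å at the path's start. The transition state has C7-C9 measuring 2.31 Å in the transition structure and a C7-C3 distance of 1.34 Å in the transition structure. The product has C7-C9 at 1.52 Å at the product end of the path and a C7-C3 distance of 1.48 Å at the end of the path.

Now the cost. A note for myself: the measure is gas-phase electronic energy, from the minimum at the start of the path. The origin of geometries and energies is the neural network potential OrbMol v2.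

How high is the climb to that saddle point? The closure faces a barrier that comes to 8.6 kcal/mol. The barrier comes from one initial conformer.

And what energy separates the two sides? This step has a reaction energy of -36.8 kcal/mol between the path's two minima. The potential was built to copy ωB97M-V in def2-TZVPD.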